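`[BH3-:6][NH3+:1].FC(F)[C:4](c1ccccc1Cl)=[O:3]>>[BH2:6][NH2:1].FC(F)[C@H:4](c1ccccc1Cl)[OH:3]`

`[BH3-:6][NH3+:1].CC[C:4](C(F)F)=[O:3]>>[BH2:6][NH2:1].CC[C@@H:4](C(F)F)[OH:3]`

Taken from left to right as drawn, the one reaction is a transfer of two hydrogens from an amine borane to a carbonyl group and so is the other.

Same in both: the left-hand side pairs the amine borane, with H1 on N1 and H6 on B6, with a ketone whose carbonyl carbon C4 carries a difluoromethyl group and is double-bonded to O3. The right-hand side of each also has two molecules: a boron-nitrogen compound with two hydrogens each on B6 and N1, and a secondary alcohol. Atom by atom, the right-hand side has H1-O3 and H6-C4 as new bonds. The left-hand side has H1-N1 and B6-H6, and those two break. C4-O3 drops to a single bond. The formal charges drawn on N1 and B6 are gone on the right-hand side, and C4 is drawn there as a stereocentre in each member.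

Note for later: one group differs. The 2-chlorophenyl member has a 2-chlorophenyl ring on C4, and the ethyl member has an ethyl group on C4. That group sits directly on C4, an atom whose bonds change, on the left-hand side and on the right-hand side alike. Two bonds separate it from O3, and it lies in a different molecule from N1 and B6. In the 2-chlorophenyl member the chlorine is further off, on the ring carbon next to the one bonded to C4.

Neither the level nor the medium changes: each number is a reaction energy at B3LYP-D3(BJ)/def2-SVP in the gas phase; either member's reaction energy is a difference between the separate, relaxed molecules of the two sides: right-hand side less left-hand side; the same structures, optimised at B3LYP-D3(BJ)/def2-SVP, are used for both kinds of energy, and the harmonic frequencies come from that level; lower means further towards the negative; at 1.0 kcal/mol or less apart, two reaction energies are too close to call; the zero-point-corrected energy of a molecule is its electronic energy together with what its harmonic vibrations hold at absolute zero.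

In electronic energy the 2-chlorophenyl member shows a reaction energy of -27.6 kcal/mol, the ethyl member one of -24.6 kcal/mol: a difference of 3.0 kcal/mol, and the 2-chlorophenyl member lies lower.

The reaction energies in the zero-point-corrected energy are -26.2 kcal/mol (the 2-chlorophenyl member) and -23.0 kcal/mol (the ethyl member); the 2-chlorophenyl member's reaction energy is the lower of the two, by 3.2 kcal/mol.

Run the ethyl member's reaction forwards and the 2-chlorophenyl member's backwards, on paper: the energy of that exchange is the ethyl member's reaction energy less the 2-chlorophenyl member's.

The 2-chlorophenyl member's reaction energy shifts by +1.4 kcal/mol between electronic energy and the zero-point-corrected energy; the ethyl member's shifts by +1.6 kcal/mol; the difference reads +3.0 kcal/mol in electronic energy and +3.2 kcal/mol in the zero-point-corrected energy and so changes by 0.2 kcal/mol.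

In this class, where 271 pairs of 249 reactions are counted, one reaction energy shifts by 1.5 kcal/mol and a pair's difference by 0.2 kcal/mol (median sizes); in eight pairs out of ten the difference changes by 0.4 kcal/mol at most; of 198 pairs with a lower member in electronic energy, that member is still the lower in the zero-point-corrected energy in 186, the other one in none, and the call is too close in 12; that count includes this pair.

Looking ahead to the next pair of this class, estimate the difference in the zero-point-corrected energy by the one in electronic energy; eight times out of ten the two lie within 0.4 kcal/mol; the lower member stays the lower in 186 of 198 pairs that can be ranked; single reaction energies are shifted at least twice as much, 1.5 kcal/mol against 0.2 kcal/mol in the median; the 0.4 kcal/mol reflects how the differences scatter, not how accurate the harmonic treatment is.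

In this pair the difference changes by 0.2 kcal/mol, within the rule's 0.4 kcal/mol; the ranking is the same both times: the 2-chlorophenyl member lies lower in electronic energy and in the zero-point-corrected energy.

How often such an estimate holds was counted on some computed cases of the class; for further cases it may hold less often.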